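Each reacting carbon in this step carries or adjoins a group of its own, as the drawn reaction shows: `O=c1o[cH:3][cH:5][cH:4][cH:2]1.CC(=O)/[CH:9]=[CH:6]/N(C)C>>CC(=O)[C@@H:9]1[C@H:3]2OC(=O)[C@H:2]([CH:4]=[CH:5]2)[C@H:6]1N(C)C`. The pyrone is a six-membered ring of five carbons and one oxygen. Within it, C3 is bonded to the ring oxygen, and C2 is bonded to the carbonyl carbon of the ring. C5 and C4 lie between these two atoms, and each bears one hydrogen. In the alkene, C9 carries the acetyl group and C6 carries the dimethylamino group, and each of them also bears one hydrogen.

The step drawn here, read from left to right, is a Diels-Alder reaction of a 2-pyrone with an alkene.

Two bonds form, C3-C9 and C2-C6, so the oxygen side of the ring meets the acetyl end of the alkene, and the carbonyl side of the ring meets the amino end. In the product, C4-C5 rises to a double bond, and C5-C3, C2-C4 and C6-C9 each drop to a single bond. The ring oxygen and the carbonyl carbon remain between C3 and C2 and form a bridge across the new carbon ring. The drawing is silent on the energy of this change and on the course of the two new bonds, and for these the discussion turns to the calculation, following its path from the reactant end to the product end.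

By bond order is meant the Wiberg bond order in the IAO basis. What follows is electronic energy at B3LYP-D3(BJ)/def2-SVP in the gas phase wherever nothing else is named, with each barrier counted from the complex of the two partners.

The atoms to look at here are C3 and C9. In the calculation, at 26% of the stretch of the path in which the bonds change the electronic energy at B3LYP-D3(BJ)/def2-SVP in the gas phase is 23.9 kcal/mol above the complex of the two partners, with C2-C6 at 2.85 Å (bond order 0.10), C3-C9 at 2.01 Å (0.42).

Where does the transition state lie? The transition state comes at 37% of the stretch of the path in which the bonds change. And how far have the bond changes come there? Judged by how far the bond changes have come at the transition state, 44% on average (under 40% early, over 60% late), the transition state is central; the per cent of the stretch says where it lies on the way, which is another measure. How high is this saddle point? The calculation assigns the climb a barrier in electronic energy above the complex of the two partners at B3LYP-D3(BJ)/def2-SVP in the gas phase that comes to 26.1 kcal/mol. Beside it stands a barrier in electronic energy above the complex of the two partners at ωB97M-V/def2-TZVP//B3LYP-D3(BJ)/def2-SVP in the gas phase that comes to 27.0 kcal/mol.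

Which of the two new bonds has come further at the saddle point? At the transition state, C2-C6 is less advanced than C3-C9. Do C3-C9 and C2-C6 change together or one after the other? Along the path C2-C6 lags behind C3-C9. In figures, C3-C9 is half changed at 28% of the stretch of the path in which the bonds change, and C2-C6 is half changed at 73% of that stretch. The path runs in two stages through a single transition state, with no minimum between them.

The next atoms to look at are C2 and C6. The computed path has this: at 75% of the stretch of the path in which the bonds change the electronic energy at B3LYP-D3(BJ)/def2-SVP in the gas phase is 23.0 kcal/mol above the complex of the two partners, with C2-C6 at 2.13 Å (bond order 0.49), C3-C9 at 1.61 Å (0.89).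

At 75% of that stretch the path is not yet at its end: the energy there lies 18.2 kcal/mol above the minimum at the product end of the path. The step as a whole carries a reaction energy of 4.8 kcal/mol in electronic energy between the minima at the two ends of the path at B3LYP-D3(BJ)/def2-SVP in the gas phase. With the geometries unchanged, a better level, ωB97M-V/def2-TZVP, gives this step a reaction energy of -5.5 kcal/mol. In electronic energy the step is therefore downhill, not uphill.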